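I start with what is drawn. The diene is `[CH2:4]=[CH:9][C:5](=[CH2:2])C#N`. Its ends are the methylene carbons C2 and C4, and its inner carbons are C5 and C9. C5 bears the cyano group. The other molecule is `CC(=O)/[CH:8]=[CH:6]/Cl`. Its double bond runs between C8 and C6. C8 bears the acetyl group and C6 bears the chlorine. Two bonds form: C4-C8 closes, and C2-C6 closes. The product `CC(=O)[C@@H]1CC=C(C#N)C[C@H]1Cl` holds a ring of six carbons. At the saddle point the reacting atoms form a ring of six atoms, in the exo shape, with the acetyl carbonyl group s-cis to the C8-C6 double bond.

How high is the climb? The forecaster reasoned that the cyano group pulls electrons from the diene. It reasoned that the acetyl group pulls electrons from the other partner as well. The pairing should therefore be somewhat mismatched, and the barrier should lie above that of an unsubstituted parent case. The forecaster expected the exo shape and the chlorine on C6 to add to the cost. For the reaction energy, the forecaster reasoned that two pi bonds become two sigma bonds. It expected a strongly exothermic step, helped a little by the cyano group staying conjugated with the ring alkene.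

I fix my convention: the level is ωB97M-V/def2-TZVP//B3LYP-D3(BJ)/def2-SVP in the gas phase and the energies are given in electronic energy, unless something else is named; a barrier is counted from the separated molecules. The calculation finds a barrier of 17.5 kcal/mol in electronic energy above the separated molecules at ωB97M-V/def2-TZVP//B3LYP-D3(BJ)/def2-SVP in the gas phase. The blind forecast of 23.0 kcal/mol for the barrier in electronic energy above the separated molecules at ωB97M-V/def2-TZVP//B3LYP-D3(BJ)/def2-SVP in the gas phase was 5.5 kcal/mol too high. For the two sides I get a -49.2 kcal/mol reaction energy in electronic energy between the separate, relaxed molecules of the two sides at ωB97M-V/def2-TZVP//B3LYP-D3(BJ)/def2-SVP in the gas phase. On that energy, the blind forecast of -38.0 kcal/mol for the reaction energy in electronic energy between the separate, relaxed molecules of the two sides at ωB97M-V/def2-TZVP//B3LYP-D3(BJ)/def2-SVP in the gas phase was 11.2 kcal/mol too high.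

Now I change the kind of energy, one step at a time. Zero-point energy is the vibrational energy that a molecule keeps even in its lowest state. With it, going from electronic energy to electronic energy with zero-point energy at B3LYP-D3(BJ)/def2-SVP in the gas phase raises the barrier, counted from the separated molecules, by 1.6 kcal/mol. Next, going from electronic energy to enthalpy at B3LYP-D3(BJ)/def2-SVP in the gas phase moves the barrier, counted from the separated molecules, by 0.8 kcal/mol, which counts as about the same. Then free energy: going from electronic energy to free energy (harmonic, 1 atm) at B3LYP-D3(BJ)/def2-SVP in the gas phase raises the barrier, counted from the separated molecules, by 14.9 kcal/mol. With the other treatment of the low modes I have a barrier of 33.2 kcal/mol in free energy (low modes after Grimme, 1 atm) above the separated molecules at ωB97M-V/def2-TZVP//B3LYP-D3(BJ)/def2-SVP in the gas phase. In the other standard state stands a barrier of 31.3 kcal/mol in free energy (low modes after Grimme, 1 M) above the separated molecules at ωB97M-V/def2-TZVP//B3LYP-D3(BJ)/def2-SVP in the gas phase.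

I keep the geometries and change the level. The barrier in electronic energy above the separated molecules in the gas phase, always with the saddle point and the minima on both sides as optimised at B3LYP-D3(BJ)/def2-SVP, comes to 10.1 kcal/mol at B3LYP-D3(BJ)/def2-SVP, 14.2 kcal/mol at M06-2X/6-311+G(d,p), 11.6 kcal/mol at PBE0-D3(BJ)/def2-TZVP, 16.8 kcal/mol at ωB97X-D/6-311+G(d,p) and 17.5 kcal/mol at ωB97M-V/def2-TZVP.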